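Two bonds have to be made in `Br[C:4]([CH:7]=[CH2:2])=[CH2:5].c1ccc(CC[CH:3]=[O:8])cc1>>Br[C:4]1=[CH:7][CH2:2][C@H:3](CCc2ccccc2)[O:8][CH2:5]1`: C2-C3 joins one methylene end of the diene to the aldehyde carbon, and C5-O8 joins the other methylene end to the aldehyde oxygen. The drawn product has a six-membered ring holding one oxygen. C3-O8 drops to a single bond, C2-C7 drops to a single bond, C4-C5 drops to a single bond, and C7-C4 rises to a double bond. The bromine stays on C4.

The second reaction keeps this diene and changes the aldehyde. The benzyl member starts from `[O:8]=[CH:3]CCc1ccccc1`, the 3-furyl member from `[O:8]=[CH:3]Cc1ccoc1`. In each, the aldehyde carbon C3 carries a methylene group, and the varied group stands on that methylene. C3 is a reacting atom, and that methylene separates it from the varied group. The change therefore sits further off, on an atom that takes part in no new bond. What does a change at that distance do to the barrier? Does it reach the two forming bonds at the transition state? Where does each member end?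

The barrier comes first. What follows is electronic energy at ωB97M-V/def2-TZVP on geometries from B3LYP-D3(BJ)/def2-SVP in the gas phase, with each barrier counted from the separated molecules, wherever nothing else is named. Between the two aldehydes, going from the benzyl member to the 3-furyl member lowers the barrier in electronic energy above the separated molecules at ωB97M-V/def2-TZVP//B3LYP-D3(BJ)/def2-SVP in the gas phase by 1.2 kcal/mol, from 27.5 kcal/mol to 26.3 kcal/mol.

Now the transition state of each member. In the benzyl member the reacting atoms form a ring of six atoms, exo, and the 3-furyl member has a ring of six atoms, exo, as well. The bond orders are of Wiberg's kind, in the IAO basis, at B3LYP-D3(BJ)/def2-SVP. Where on the path does the saddle point stand? The transition state is central in both members.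

The bond to ask about next is C2-C3, at the carbon that carries the chain with the change. How far has it come in each member? And C5-O8, at the oxygen end of the aldehyde? How evenly do the two new bonds grow? Across the pair, the two members are about the same in the mean share of their change in bond order that the two forming bonds have made, the share of its change in bond order that C2-C3 has made, the share of its change in bond order that C5-O8 has made and the synchronicity, all at the transition state.

Where does the step end? The reaction energy in electronic energy between the separate, relaxed molecules of the two sides at ωB97M-V/def2-TZVP//B3LYP-D3(BJ)/def2-SVP in the gas phase for the benzyl member, -29.7 kcal/mol, and that for the 3-furyl member, -29.6 kcal/mol, are about the same.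

One question remains: how do the two barriers look at the level that supplied the geometries? In the calculation, the benzyl member has a barrier of 21.8 kcal/mol in electronic energy above the separated molecules at B3LYP-D3(BJ)/def2-SVP in the gas phase for the benzyl member. The 3-furyl member has a barrier of 20.8 kcal/mol in electronic energy above the separated molecules at B3LYP-D3(BJ)/def2-SVP in the gas phase for the 3-furyl member.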